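`C[C:9]#[N+:5][CH-:4]/[C:1](C)=[C:8](/c1cc(F)cc(F)c1)[CH3:3]`

The bonds to be made and broken are H3-C9 and H3-C3, in the reaction `C[C:9]#[N+:5][CH-:4]/[C:1](C)=[C:8](/c1cc(F)cc(F)c1)[CH3:3]>>C/[CH:9]=[N:5]/[CH:4]=[C:1](/C)[C:8](c1cc(F)cc(F)c1)=[CH2:3]`. As drawn, from left to right, this step is a [1,6] shift of hydrogen from a methyl group, cis to the dipole on the far carbon of the vinyl group, to the nitrile carbon of a C-vinyl nitrile ylide, giving a 2-azatriene.

The reactant is an open chain. C9 bears a methyl group and is triply bonded to N5, which carries the formal positive charge. N5 is singly bonded to C4, a carbon with one hydrogen that carries the formal negative charge. C4 is joined to C1, which bears a methyl group and is double-bonded to C8. C8 bears two groups: the methyl carbon C3, which holds H3, and a phenyl ring with a fluorine atom on each of its two meta positions.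

H3 leaves C3 and passes to C9, the nitrile carbon, which in the product bears H3 and its methyl group. The triple bond between carbon and nitrogen in the reactant is drawn as a double bond in the product. C3-C8 rises to a double bond, and C3 ends as a methylene end with two hydrogens. C1-C4 rises to a double bond, and C8-C1 drops to a single bond. The product carries no formal charges, and its three double bonds, one carbon-nitrogen and two carbon-carbon, alternate with single bonds along the six-atom chain from C9 to C3.

As its zero a barrier has the reactant at its lowest located minimum; the barriers told here are electronic energies, all at B3LYP-D3(BJ)/def2-SVP; nothing was optimised in a solvent model: the gas-phase geometries are kept, and the energy in such a model is computed on them as they are. This step's barrier is 12.3 kcal/mol in a conductor-like polarizable continuum model of acetonitrile and 12.9 kcal/mol in the SMD (solvation model based on density) continuum model of acetonitrile; that makes a shift of +0.6 kcal/mol. With 166 steps of this class counted, the shifts centre on a median of +0.6 kcal/mol, with eight of ten inside +0.5 kcal/mol to +0.8 kcal/mol; this step belongs to those counted and lies within that span. When a further step of the class is taken up, the estimate of the barrier in the SMD model of acetonitrile is the value in the conductor-like model of acetonitrile plus 0.6 kcal/mol; the margin that goes with the estimate is 0.2 kcal/mol, the span's greatest distance from the median; the margin tells how well the one model's barrier can stand in for the other's, nothing on either model's accuracy. For the step at hand, 12.3 kcal/mol plus 0.6 kcal/mol gives 12.9 kcal/mol, the very value computed in the SMD model of acetonitrile, to the tenth; with nothing added the gap would be 0.6 kcal/mol.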